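Drawn as `[CH:5]#[N+:4][CH2-:8].C[C:1]#[C:2]c1cccc([N+](=O)[O-])c1>>C[C:1]1=[C:2](c2cccc([N+](=O)[O-])c2)[CH2:8][N:4]=[CH:5]1`, the step has to make C5-C1 and C8-C2, and it has to break no bond between any two atoms. The step drawn here, read from left to right, is a 1,3-dipolar cycloaddition of a nitrile ylide to an alkyne.

What is the molecule that brings C5 and C8? It is an open chain of three heavy atoms, C5, N4 and C8, with N4 in the middle. C5 carries one hydrogen and is triply bonded to N4. N4 bears a positive formal charge. C8 is a methylene end with a negative formal charge, singly bonded to N4.

What is the molecule that brings C1 and C2? It is an alkyne, with C1-C2 drawn as a triple bond. C1 carries a methyl group. C2 carries a phenyl ring, and that ring has a nitro group in the meta position relative to C2.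

Which end meets which carbon? C5, the end with one hydrogen, bonds to the methyl-bearing C1. C8, the methylene end, bonds to C2, the carbon with the aryl ring.

What is new in the product? It holds a five-membered ring, closed by the two new bonds. C1-C2 drops to a double bond. C5 is now a ring carbon with one hydrogen, doubly bonded to N4, and N4 bears no formal charge. C8 is now a ring methylene, also free of formal charge.

The two barriers told here count from the separated molecules; in this class two molecules meet at the saddle point; all at B3LYP-D3(BJ)/def2-SVP, geometries and harmonic frequencies too, as ideal gases at 298.15 K and 1 atm each. To reach a free energy of activation the electronic barrier is corrected for zero-point energy, for thermal enthalpy and, through minus the temperature times its change, for entropy. This step's barrier goes from 6.9 kcal/mol in electronic energy to 20.0 kcal/mol in free energy: by +13.1 kcal/mol. The entropy term alone comes to +12.5 kcal/mol: at the saddle point two molecules move as one unit, and free motion has turned into vibration. 167 steps of the class are counted: their median correction is +12.6 kcal/mol, and four of five run from +11.6 kcal/mol to +13.7 kcal/mol; this step's correction lies inside that range. For a further step of the class: its electronic barrier plus 12.6 kcal/mol, margin 1.1 kcal/mol: enough in at least four of five counted steps. 6.9 kcal/mol plus 12.6 kcal/mol makes 19.5 kcal/mol; computed: 20.0 kcal/mol; the gap, 0.5 kcal/mol, lies inside the margin.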